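Start with the nitrone `CC(=O)/[CH:9]=[N+:7](/C)[O-:8]`. C9 carries an acetyl group and one hydrogen and is double-bonded to N7. N7 carries a methyl group and O8, with a formal positive charge on N7 and a formal negative charge on O8. Its partner is `Br[C:4]#[CH:2]`, a triple bond between C4 and C2, with bromine on C4 and hydrogen on C2. So each molecule offers two different ends.

Which end meets which? Two pairings are open. On the substituted carbon at carbon path, C9-C4 and O8-C2 form: `CC(=O)/[CH:9]=[N+:7](/C)[O-:8].Br[C:4]#[CH:2]>>CC(=O)[C@H:9]1[N:7](C)[O:8][CH:2]=[C:4]1Br`. The bromine-bearing carbon is then joined to the acetyl-bearing carbon in `CC(=O)[C@@H:9]1[C:4](Br)=[CH:2][O:8][N:7]1C`. On the substituted carbon at oxygen path, C9-C2 and O8-C4 form, giving `CC(=O)[C@H:9]1[CH:2]=[C:4](Br)[O:8][N:7]1C`, where the bromine-bearing carbon is joined to O8. Each product has a five-membered ring of C9, N7, O8 and the two former alkyne carbons, and on both paths C9-N7 drops to a single bond and C2-C4 to a double bond.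

What might be expected from the structures alone? The forecaster reasoned that the acetyl group on C9 would pull electron density out of the nitrone. It reasoned that the halogen would polarise the triple bond and leave C2 as the more electron-rich end. The forecaster judged that C9 should pair with C2, the carbon expected to donate best. O8 would then close onto C4, the end expected to accept density. The forecaster argued that the other pairing would force C4 with its bromine against the substituted C9. It also thought that the new bond between oxygen and a halogenated carbon would benefit from the arrangement of lone pairs there. The forecaster expected that the substituted carbon at oxygen path would have the lower barrier, and it guessed a size for the gap.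

Here the level is ωB97M-V/def2-TZVP//B3LYP-D3(BJ)/def2-SVP in the gas phase, energies are told in electronic energy and a barrier is measured from the separated molecules, save where something else is named. On the direction of the gap, the blind forecast that the substituted carbon at oxygen path would have the lower barrier holds: the barrier in electronic energy above the separated molecules at ωB97M-V/def2-TZVP//B3LYP-D3(BJ)/def2-SVP in the gas phase on the substituted carbon at carbon path, 12.5 kcal/mol, is higher than that on the substituted carbon at oxygen path, 11.4 kcal/mol. The blind forecast of 2.5 kcal/mol for the gap by which the substituted carbon at oxygen path would lie below the other, both barriers taken in electronic energy above the separated molecules at ωB97M-V/def2-TZVP//B3LYP-D3(BJ)/def2-SVP in the gas phase, came out 1.4 kcal/mol too large, which counts as a hit.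

What do the two transition states look like? The charges are IAO charges and the bond orders are of Wiberg's kind, in the IAO basis, at B3LYP-D3(BJ)/def2-SVP. At each of them the reacting atoms form a ring of five atoms, and the carbonyl group on C9 is s-trans. One optimised structure has 2.26 Å for C9-C4 and 2.07 Å for O8-C2 at the transition state of the substituted carbon at carbon path. At the transition state of the substituted carbon at carbon path, O8-C2 and C9-C4 are about equally far along. The rival saddle point has 2.22 Å for C9-C2 and 2.12 Å for O8-C4 at the transition state of the substituted carbon at oxygen path. The transition state is early in both paths.

Now the two paths set against each other. The substituted carbon at oxygen path is favoured over the substituted carbon at carbon path, of the paths computed; the barrier in electronic energy above the separated molecules at ωB97M-V/def2-TZVP//B3LYP-D3(BJ)/def2-SVP in the gas phase of the substituted carbon at oxygen path lies 1.1 kcal/mol below that of the substituted carbon at carbon path.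

Where do the two saddle points part in their charges? The two paths are about the same in the charge on C9 and the charge on O8, all at the transition state. That leaves the two alkyne carbons. C9 meets C4 on one path and C2 on the other, and O8 takes the remaining carbon. The calculation places -0.22 e on C4 at the transition state of the substituted carbon at carbon path, beside -0.16 e on C2. The rival structure carries -0.26 e on C2 at the transition state of the substituted carbon at oxygen path, beside -0.13 e on C4.

Now the rings themselves. The reaction energy in electronic energy between the separate, relaxed molecules of the two sides at ωB97M-V/def2-TZVP//B3LYP-D3(BJ)/def2-SVP in the gas phase on the substituted carbon at oxygen path, -54.1 kcal/mol, is lower than that on the substituted carbon at carbon path, -52.8 kcal/mol.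

A last look goes to the barriers from the method that supplied the geometries. The barrier in electronic energy above the separated molecules at B3LYP-D3(BJ)/def2-SVP in the gas phase on the substituted carbon at carbon path, 8.6 kcal/mol, and that on the substituted carbon at oxygen path, 8.2 kcal/mol, are about the same.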